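The first thought on seeing `C[C:9]1=[CH:2][C@H:8](c2ccccc2)[S:4](=O)(=O)[CH2:5]1>>C[C:9](/[CH:2]=[CH:8]\c1ccccc1)=[CH2:5].O=[S:4]=O` goes to the five-membered ring on the left, which the arrow opens into two separate molecules. The step drawn here, read from left to right, is a cheletropic loss of sulfur dioxide from a 3-sulfolene to a diene. Reading the labels, C8-S4 and C5-S4 both break, C2-C9 drops to a single bond, and C8-C2 and C9-C5 rise to double bonds. C8 bears the phenyl group, C9 bears the methyl group, and C5 bears only hydrogens.

The forecaster reasoned that the phenyl ring would delocalize any radical or cationic character developing at C8 as its bond to sulfur stretched. The forecaster assumed that C5 would offer no such help, with only hydrogens on it. C8-S4 should therefore be clearly longer than C5-S4 at the transition state. The forecaster reasoned that a strong, largely nonpolar carbon-sulfur framework would have to break before cyclic delocalization in the transition state paid anything back. The barrier should therefore carry the full cost of that breaking. The forecaster pictured both bonds stretched beyond bonding distance at the transition state. The fragments should still be in close contact, and the new pi bonds should be only partly formed. The forecaster concluded that the transition state would be central.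

The calculation now takes up these questions in turn, and the height of the barrier opens them. For the energies that enter here, the level is ωB97M-V/def2-TZVP//B3LYP-D3(BJ)/def2-SVP in the gas phase and the energies are given in electronic energy, unless something else is named; a barrier is counted from the reactant at its lowest located minimum. The saddle point of this step carries a single imaginary frequency of 274i cm-1, and the path has a single stage. The climb to it comes to a barrier in electronic energy above the reactant at its lowest located minimum at ωB97M-V/def2-TZVP//B3LYP-D3(BJ)/def2-SVP in the gas phase that comes to 35.5 kcal/mol. The blind forecast of 34.0 kcal/mol for the barrier in electronic energy above the reactant at its lowest located minimum at ωB97M-V/def2-TZVP//B3LYP-D3(BJ)/def2-SVP in the gas phase came out 1.5 kcal/mol too low, which counts as a hit. For the step as a whole, the calculation has a reaction energy in electronic energy between the separate, relaxed molecules of the two sides at ωB97M-V/def2-TZVP//B3LYP-D3(BJ)/def2-SVP in the gas phase that comes to 20.7 kcal/mol.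

Then come the two carbon-sulfur distances, each taken from its value in the ring. The benzylic side of the ring starts with C8-S4 at 1.88 Å at the reactant end of the path and arrives at C8-S4 at 2.56 Å at the transition state. The forecast of 2.55 Å for C8-S4 came out 0.01 Å too short, which counts as a hit. On the methylene side, the optimised structures have C5-S4 at 1.83 Å at the reactant end of the path and C5-S4 at 2.16 Å at the transition state. The forecast of 2.30 Å for C5-S4 came out 0.14 Å too long, which counts as a hit.

The next question is how far each change has gone at the saddle point. By bond order is meant the Wiberg bond order in the IAO basis, by charge the IAO charge, at B3LYP-D3(BJ)/def2-SVP. The two breaking bonds stand with C8-S4 with a bond order of 0.22 at the transition state and C5-S4 with a bond order of 0.44. In the carbon chain, the same structure has C8-C2 with a bond order of 1.39, C9-C5 with a bond order of 1.29 and C2-C9 with a bond order of 1.46. Measured from the two ends of the path, C8-S4 has made 69% of its change in bond order, and C5-S4 has made 45% of its change in bond order. C8-S4 is further along than C5-S4 at the transition state. In the motion that crosses the saddle point, of the stretching of the two breaking bonds in the imaginary mode, C8-S4 makes up 39%. On average the two breaking bonds stand at 57% of their change in bond order at the transition state. The blind forecast that the transition state would be central holds: this is a central transition state.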